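The forecaster thought of one thing on seeing the two structures: a thermal cycloaddition of the azide across the triple bond. Before anything can be tested, it has to be clear who brings which atoms. Partner A is `COc1ccccc1[N:6]=[N+:9]=[N-:8]`, which bears N6, N8 and N9, and partner B is `C[C:2]#[C:1]Br`, which bears C1 and C2. The product is drawn with a five-membered ring. Two bonds form, N6-C2 and N8-C1. The bromine stands on C1, the methyl group stands on C2, and the methoxyphenyl ring stands on N6.

How high should the barrier be? The forecaster reasoned that it should be that of an ordinary uncatalysed cycloaddition. It reasoned that the methoxyphenyl group on N6 should make the azide a slightly better nucleophile. It expected the bromine on C1 to make that carbon the more electrophilic one. The forecaster expected the aryl group on N6 and the methyl group on C2 to add a little to the barrier. The forecaster concluded that the barrier should land somewhat below that of a plain phenyl azide with a simple dialkyl alkyne.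

What about the contacts at the saddle point? The forecaster expected those same two groups to make N6-C2 the longer contact, and it expected N8-C1 to be noticeably shorter. The forecaster reasoned that the energy released on forming the ring would keep the transition state from being late, and it judged the transition state central.

Each of these claims now needs its own number. The first thing to settle is what lies between the molecules and the ring. The path has a single stage, with a saddle point carrying a single imaginary frequency of 406i cm-1.

Any height needs a convention first: energies are given in electronic energy at ωB97M-V/def2-TZVP//B3LYP-D3(BJ)/def2-SVP in the gas phase, unless something else is named, and a barrier is counted from the separated molecules. What separates the two ends of the path? Between them lies a reaction energy in electronic energy between the separate, relaxed molecules of the two sides at ωB97M-V/def2-TZVP//B3LYP-D3(BJ)/def2-SVP in the gas phase that comes to -76.5 kcal/mol.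

The climb is the harder question, and it can be taken apart. What does it cost to bring the two molecules into their saddle-point shapes, and what comes back once they meet? The 17.1 kcal/mol of electronic energy to distort partner A, the 11.4 kcal/mol of electronic energy to distort partner B and the electronic interaction energy of -13.0 kcal/mol between them add up to the barrier of 15.5 kcal/mol in electronic energy above the separated molecules at B3LYP-D3(BJ)/def2-SVP in the gas phase.

Can the surrounding medium be trusted to leave that figure alone? Going from the gas phase to the SMD (solvation model based on density) continuum model of acetonitrile at B3LYP-D3(BJ)/def2-SVP, in electronic energy, moves the barrier, counted from the separated molecules, by 0.7 kcal/mol, which counts as about the same, and going from the gas phase to the SMD (solvation model based on density) continuum model of toluene at B3LYP-D3(BJ)/def2-SVP, in electronic energy, moves the barrier, counted from the separated molecules, by 0.5 kcal/mol, which counts as about the same.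

How much hangs on the choice of method? The barrier in electronic energy above the separated molecules in the gas phase, always with the saddle point and the minima on both sides as optimised at B3LYP-D3(BJ)/def2-SVP, comes to 15.5 kcal/mol at B3LYP-D3(BJ)/def2-SVP, 20.5 kcal/mol at B3LYP/6-31G(d), 13.1 kcal/mol at B3LYP-D3(BJ)/6-31G(d), 17.8 kcal/mol at PBE0-D3(BJ)/def2-TZVP and 19.9 kcal/mol at ωB97M-V/def2-TZVP. The blind forecast of 25.0 kcal/mol for the barrier in electronic energy above the separated molecules at ωB97M-V/def2-TZVP//B3LYP-D3(BJ)/def2-SVP in the gas phase came out 5.1 kcal/mol too high.

Next come the distances, one contact at a time. The optimised structure has N6-C2 measuring 2.25 Å at the transition state. The forecast of 2.35 Å for N6-C2 came out 0.10 Å too long, which counts as a hit. The opposite end of the forming ring shows N8-C1 measuring 2.16 Å. The forecast of 2.15 Å for N8-C1 came out 0.01 Å too short, which counts as a hit.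

A length needs its end point: the path closes with N6-C2 measuring 1.37 Å at the product end of the path and N8-C1 measuring 1.35 Å.

The next question calls for a measure of bonding: bond orders are Wiberg bond orders in the IAO basis and charges are IAO charges, at B3LYP-D3(BJ)/def2-SVP. How much bond exists at the saddle point? The bond order of N8-C1 at the transition state, 0.30, is larger than that of N6-C2, 0.24. Within the old framework, the azide and the triple bond show an N9-N8 bond order of 2.15 at the transition state and a C2-C1 bond order of 2.45.

How far along the whole change does that put each new contact? N6-C2 stands at 19% of its change in bond order, and N8-C1 stands at 22% of its change in bond order. At the transition state, N8-C1 and N6-C2 are about equally far along, with a synchronicity of 0.93 at the transition state. The two forming bonds have made 21% of their change in bond order on average at the transition state. The blind forecast that the transition state would be central does not hold: this is an early transition state.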